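At the reactant end of the path stand two molecules, and a synthetic chemist starts by reading them. One is `Clc1ccccc1C[C:2]#[CH:9]`. Its triple bond stands at the end of the chain: C9 is the terminal carbon and carries one hydrogen, while C2 is the inner carbon and is joined to a methylene group. That methylene group is joined to a benzene ring, and the ring carries a chlorine on the neighbouring ring carbon. The other molecule is `C[BH:6]C`: B6 carries two methyl groups and one hydrogen, H6.

The change as drawn is `Clc1ccccc1C[C:2]#[CH:9].C[BH:6]C>>C[B:6](C)/[CH:9]=[CH:2]/Cc1ccccc1Cl`. As drawn, from left to right, this step is a hydroboration of an alkyne by a free monomeric borane, boron and hydrogen adding to one side over four centres. Reading the two sides against each other, boron ends up on C9 and H6 ends up on C2. So C9-B6 forms, C2-H6 forms and B6-H6 breaks. C9-C2 drops to a double bond. The ring, its chlorine and the methylene group keep all their bonds in the drawing.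

What a synthetic chemist wants from this path is plain: where the transition state lies, how high it stands, and how the new bonds change relative to each other. One convention comes in here: energies are given in electronic energy at B3LYP-D3(BJ)/def2-SVP in the gas phase and a barrier is counted from the complex of the two partners, unless something else is named. Also, by bond order is meant the Wiberg bond order in the IAO basis, by charge the IAO charge.

Look at C9, B6 and H6. At 25% of the stretch of the path in which the bonds change, the electronic energy at B3LYP-D3(BJ)/def2-SVP in the gas phase is 4.5 kcal/mol above the complex of the two partners, with C9-B6 at 1.87 Å (bond order 0.43), C2-H6 at 2.07 Å (0.05), B6-H6 at 1.23 Å (0.86).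

Where does the transition state lie? The transition state comes at 34% of the stretch of the path in which the bonds change.

Is that transition state early or late? Early or late is judged here by the bond orders: on average the three forming and breaking bonds have come 27% of their way at the transition state (early under 40%, late over 60%), which makes it early; the place on the way, in per cent of the stretch, is a second measure.

How high is the climb to it? The calculation puts it at a barrier of 5.1 kcal/mol above the complex of the two partners, in electronic energy at B3LYP-D3(BJ)/def2-SVP in the gas phase. Beside it stands a barrier of 5.9 kcal/mol above the complex of the two partners, in electronic energy at ωB97M-V/def2-TZVP//B3LYP-D3(BJ)/def2-SVP in the gas phase.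

Do C9-B6 and C2-H6 change together, or one after the other? Along the path C9-B6 changes before C2-H6. In numbers, C9-B6 reaches half of its change at 35% of the stretch of the path in which the bonds change, while C2-H6 reaches half of its change at 51% of that stretch. For the boron-hydrogen bond, B6-H6 reaches half of its change at 49% of that stretch. The path has a single stage.

Now look at B6-H6 and C2-H6 once more, with C9-B6 beside them. At 97% of the stretch of the path in which the bonds change, the electronic energy at B3LYP-D3(BJ)/def2-SVP in the gas phase is 29.3 kcal/mol below the complex of the two partners, with C9-B6 at 1.57 Å (bond order 0.99), C2-H6 at 1.11 Å (0.89), B6-H6 at 2.05 Å (0.04).

The point at 97% of that stretch is not the path's end: its energy stands 19.9 kcal/mol above the minimum at the product end of the path. The step has a reaction energy of -49.2 kcal/mol between the minima at the two ends of the path, in electronic energy at B3LYP-D3(BJ)/def2-SVP in the gas phase.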